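How high is the barrier of the step `C/[N+:4]([CH2-:1])=[CH:5]/c1ccc(F)cc1.Br[C:2]#[CH:8]>>C[N:4]1[CH2:1][CH:8]=[C:2](Br)[C@H:5]1c1ccc(F)cc1`, and what does its transition state look like?

The forecaster saw the structures, the bonds that change, the level, the medium and this question. It saw no number of the calculation. The step drawn here, read from left to right, is a 1,3-dipolar cycloaddition of an azomethine ylide to an alkyne. Partner A is `[CH2-:1]/[N+:4](C)=[CH:5]\c1ccc(F)cc1`, which bears C1, N4 and C5, and partner B is `[CH:8]#[C:2]Br`, which bears C2 and C8.

As drawn, two bonds form, C1-C8 and C5-C2, and they close a five-membered ring of N4, C1, C8, C2 and C5. C2-C8 drops to a double bond and C5-N4 drops to a single bond. C1 is a methylene end, N4 bears a methyl group, C5 bears the fluorophenyl ring, and C2 bears the bromine.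

The forecaster reasoned that C1 would be the more nucleophilic end of the dipole because the bare methylene terminus would carry most of the negative charge. It thought that the bromine on C2 would make C8 the more electrophilic carbon of the alkyne. The forecaster concluded that C1-C8 should be the shorter forming bond at the transition state. C5-C2 should trail it, since that bond would join the two more substituted atoms. The forecaster thought that a high-lying dipole and a halogen-activated alkyne should keep the barrier down; it thought that bending the linear alkyne and losing the conjugation of the ylide should add to it. It reasoned that trading two pi bonds for two new single bonds should make the step strongly exothermic and that the transition state should therefore lie early.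

Start with the saddle point itself, which has a single imaginary frequency of 281i cm-1. The optimised structure has C5-C2 at 2.59 Å at the transition state. The forecast of 2.55 Å for C5-C2 was 0.04 Å too short, which counts as a hit. The other new bond comes out with C1-C8 at 2.53 Å. The forecast of 2.25 Å for C1-C8 was 0.28 Å too short. For scale, the path ends with C5-C2 at 1.52 Å at the product end of the path and C1-C8 at 1.50 Å. In the motion across the saddle, of the stretching of the two forming bonds in the imaginary mode, C5-C2 makes up 51%.

Next comes the bonding at the saddle point, where the bond orders are of Wiberg's kind, in the IAO basis and the charges are IAO charges, at B3LYP-D3(BJ)/def2-SVP. The two new bonds show a bond order of 0.16 for C5-C2 at the transition state and a bond order of 0.19 for C1-C8. The three bonds of the partners that change show a bond order of 1.30 for C5-N4, a bond order of 2.64 for C2-C8 and a bond order of 1.35 for C1-N4. On average the two forming bonds stand at 16% of their change in bond order, and the structure has a synchronicity of 0.93 at the transition state. The blind forecast that the transition state would be early holds: the transition state is early. The path has a single stage, and along the path C1-C8 and C5-C2 change together.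

Charge moves between the molecules as well. At the saddle point partner A has given up 0.15 e of charge at the transition state, and partner B has taken up 0.15 e of charge at the transition state. Among the frontier orbitals of the two molecules, the gap from the HOMO of partner A to the LUMO of partner B at B3LYP-D3(BJ)/def2-SVP, 4.4 eV, is smaller than the gap from the HOMO of partner B to the LUMO of partner A at B3LYP-D3(BJ)/def2-SVP, 6.4 eV.

That leaves the energies, for which the level is ωB97M-V/def2-TZVP//B3LYP-D3(BJ)/def2-SVP in the gas phase and the energies are given in electronic energy, unless something else is named; a barrier is counted from the separated molecules. The whole step comes out at a -93.6 kcal/mol reaction energy in electronic energy between the separate, relaxed molecules of the two sides at ωB97M-V/def2-TZVP//B3LYP-D3(BJ)/def2-SVP in the gas phase. The climb to the saddle point comes to a 5.0 kcal/mol barrier in electronic energy above the complex of the two partners at ωB97M-V/def2-TZVP//B3LYP-D3(BJ)/def2-SVP in the gas phase. On the geometries optimised at B3LYP-D3(BJ)/def2-SVP, the saddle point's and those of the minima on both sides, the barrier in electronic energy above the separated molecules in the gas phase comes to 5.6 kcal/mol at B3LYP/6-31G(d), 2.2 kcal/mol at ωB97X-D/def2-TZVP and 0.4 kcal/mol at ωB97M-V/def2-TZVP. The blind forecast of 12.0 kcal/mol for the barrier in electronic energy above the separated molecules at ωB97M-V/def2-TZVP//B3LYP-D3(BJ)/def2-SVP in the gas phase was 11.6 kcal/mol too high.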